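`Brc1ccc2[c:4]([C:7](=[O:2])[O-:5])[n:6][o:10][c:8]2c1`

What is the barrier of the step below, and on which choices does its number depend?

The reactant is a five-membered ring fused to a benzene ring, and the benzene ring bears a bromine atom. C4 carries the carboxylate carbon C7, whose two oxygens are O2 and O5, with the formal negative charge drawn on O5. C4 is also bonded to N6, N6 to O10, and O10 to C8, a carbon of the benzene ring. The reaction as drawn is `Brc1ccc2[c:4]([C:7](=[O:2])[O-:5])[n:6][o:10][c:8]2c1>>[O:2]=[C:7]=[O:5].Brc1ccc([C:4]#[N:6])[c:8]([O-:10])c1`.

Two bonds break, C7-C4 and N6-O10. C7 departs with O2 and O5 as carbon dioxide, and O5-C7 rises to a double bond. C4 stays on the benzene ring and N6 stays on C4, and the C4-N6 bond becomes the triple bond of a cyano group. O10 stays on C8, and the formal negative charge is now drawn on O10. The benzene ring keeps its bromine atom.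

As drawn, from left to right, this step is a Kemp decarboxylation, in which a 1,2-benzisoxazole-3-carboxylate loses carbon dioxide as the N-O bond breaks, drawn as one step.

How high is the saddle point between these two ends? Which kind of energy is quoted, and from which starting point is it counted? Here the level is ωB97M-V/def2-TZVP//B3LYP-D3(BJ)/ma-def2-SVP (with p functions on hydrogen) in a conductor-like polarizable continuum model of acetonitrile, energies are told in electronic energy and a barrier is measured from the reactant at its lowest located minimum, save where something else is named; the geometries were optimised in that medium too. For this step the calculation finds a barrier that comes to 27.0 kcal/mol above the reactant at its lowest located minimum, in electronic energy at ωB97M-V/def2-TZVP//B3LYP-D3(BJ)/ma-def2-SVP (with p functions on hydrogen) in a conductor-like polarizable continuum model of acetonitrile.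

How does the figure move from one kind of energy to the next? The vibrational correction at zero temperature brings a barrier that comes to 24.2 kcal/mol above the reactant at its lowest located minimum, in electronic energy with zero-point energy at ωB97M-V/def2-TZVP//B3LYP-D3(BJ)/ma-def2-SVP (with p functions on hydrogen) in a conductor-like polarizable continuum model of acetonitrile. The next rung of the ladder holds a barrier that comes to 24.7 kcal/mol above the reactant at its lowest located minimum, in enthalpy at ωB97M-V/def2-TZVP//B3LYP-D3(BJ)/ma-def2-SVP (with p functions on hydrogen) in a conductor-like polarizable continuum model of acetonitrile. The rung above it holds a barrier that comes to 23.6 kcal/mol above the reactant at its lowest located minimum, in free energy (harmonic, 1 atm) at ωB97M-V/def2-TZVP//B3LYP-D3(BJ)/ma-def2-SVP (with p functions on hydrogen) in a conductor-like polarizable continuum model of acetonitrile. A separate treatment of the low modes yields a barrier that comes to 23.7 kcal/mol above the reactant at its lowest located minimum, in free energy (low modes after Grimme, 1 atm) at ωB97M-V/def2-TZVP//B3LYP-D3(BJ)/ma-def2-SVP (with p functions on hydrogen) in a conductor-like polarizable continuum model of acetonitrile.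

The standard state is the reference concentration or pressure at which each dissolved species is taken to stand when its free energy is quoted. With the other reference, the harmonic treatment yields a barrier that comes to 23.6 kcal/mol above the reactant at its lowest located minimum, in free energy (harmonic, 1 M) at ωB97M-V/def2-TZVP//B3LYP-D3(BJ)/ma-def2-SVP (with p functions on hydrogen) in a conductor-like polarizable continuum model of acetonitrile. The treatment of the low modes after Grimme then yields a barrier that comes to 23.7 kcal/mol above the reactant at its lowest located minimum, in free energy (low modes after Grimme, 1 M) at ωB97M-V/def2-TZVP//B3LYP-D3(BJ)/ma-def2-SVP (with p functions on hydrogen) in a conductor-like polarizable continuum model of acetonitrile.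

From where is the count made? The step starts from one molecule, and the minimum at the reactant end of the path is a starting point of its own. The calculation reports a barrier that comes to 27.0 kcal/mol above the minimum at the reactant end of the path, in electronic energy at ωB97M-V/def2-TZVP//B3LYP-D3(BJ)/ma-def2-SVP (with p functions on hydrogen) in a conductor-like polarizable continuum model of acetonitrile.

Where does the step lead? The path has a reaction energy of -25.5 kcal/mol between the minima at the two ends of the path, in electronic energy at B3LYP-D3(BJ)/ma-def2-SVP (with p functions on hydrogen) in a conductor-like polarizable continuum model of acetonitrile. The step has a reaction energy of -26.8 kcal/mol between the minima at the two ends of the path, in electronic energy at ωB97M-V/def2-TZVP//B3LYP-D3(BJ)/ma-def2-SVP (with p functions on hydrogen) in a conductor-like polarizable continuum model of acetonitrile.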